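`[c:10]1(-[n:8]2ccc3c2c(ccc3)C)ccc([cH:4][c:6]1-[c:1]1[cH:9]n(C)c(=O)c2[nH]c(C(NCC)=O)[cH:5][c:3]12)S(CC)(=O)=O`

The bond that moves is C1-C6, which joins the fused pyridone to the benzene ring carrying the ethyl sulfone, with the methylindolyl group sitting on C10 of that benzene. Here is the molecule:

`[c:10]1(-[n:8]2ccc3c2c(ccc3)C)ccc([cH:4][c:6]1-[c:1]1[cH:9]n(C)c(=O)c2[nH]c(C(NCC)=O)[cH:5][c:3]12)S(CC)(=O)=O`

No bond forms or breaks: this is the passage of two joined aromatic rings through one plane. Around C1-C6, C3 belongs to a fused ring, C9 bears a hydrogen, C10 bears an aryl ring and C4 bears a hydrogen. Both energies and geometries were produced by a neural network potential named OrbMol v2.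

The forecaster looked at the neighbours of this bond and saw them as unequal, with the indolyl group on C10 far larger than the lone hydrogens on C4 and C9. That group could not share a plane with the pyridone, so the forecaster pictured the rings as well twisted at the start, though the small hydrogens and the splayed five-membered ring eased the demand a little. In the flat form the forecaster saw H9 pressing on N8 and the indolyl group at the same moment that H4 met H5. The contact at H5 seemed mild, as the five-membered ring opened the exterior angle at C3, and so the main cost was placed at H9. Even that cost looked limited, since the indolyl group, held across its benzene by its methyl group, offered H9 its flat face and not an edge, while the angles at C1, C6 and C10 could splay and the rings could bend. The sulfonyl, amide and ethyl groups looked like remote spectators, and the methyl group on the pyridone nitrogen gave only a faint push behind H9. All this pointed the forecaster to a moderate barrier, the kind met in a biaryl with a single large ortho group.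

Here is what came back. The potential mimics ωB97M-V/def2-TZVPD. The twist about C1-C6 is about 45° in the starting form, 1° at the top of the barrier and about 45° in the final form. The forecast of 60° for the twist at the start was about 15° too wide. At the top of the barrier C3 faces C4 and C9 faces C10. The dihedral angle C3-C1-C6-C10 measures 177° at the top of the barrier. In the starting form C1-C6 is 1.48 Å, at the top of the barrier 1.49 Å, in the final form 1.48 Å. In the starting form the angle C1-C6-C4 is 119°, at the top of the barrier 118°, in the final form 119°. Where C3 passes C4, the nearest approach is H5···H4 at 1.69 Å, and on the edge where C9 faces C10, the closest contact at the top of the barrier is H9···N8 at 2.13 Å. Barriers count from the starting form, as gas-phase electronic energy. The calculation puts a 6.6 kcal/mol barrier on this turn. The barrier is that of one initial conformer. For the barrier the forecast came to 11.5 kcal/mol, 4.9 kcal/mol too high. The end lies at 0.7 kcal/mol against the start, which counts as level. The passage with C3 facing C10 was not computed.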